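`O=[N+]([O-])[C:10]1=[CH:2][CH2:7][S:8](=O)(=O)[CH2:9][CH:3]=[CH:4]1`

The drawing puts a sulfonyl group, S8, between the methylene carbons C7 and C9, and a nitro group on the alkene carbon C10 of the same ring: `O=[N+]([O-])[C:10]1=[CH:2][CH2:7][S:8](=O)(=O)[CH2:9][CH:3]=[CH:4]1>>O=[N+]([O-])/[C:10]([CH:2]=[CH2:7])=[CH:4]/[CH:3]=[CH2:9].O=[S:8]=O`.

As drawn, from left to right, this step is a cheletropic loss of sulfur dioxide from a 2,7-dihydrothiepine 1,1-dioxide to a hexa-1,3,5-triene whose middle double bond is cis along the chain.

The ring has seven atoms, and C10 lies two bonds from C7 and three bonds from C9. C2-C10 and C4-C3 are its two double bonds, joined through the single bond C10-C4. C2, C3 and C4 each carry one hydrogen, and C10 carries none beyond its nitro group. Two bonds break, C7-S8 and C9-S8, and S8 leaves with its two oxygens as sulfur dioxide, a separate small molecule. C7-C2 rises to a double bond, C10-C4 rises to a double bond, and C3-C9 rises to a double bond. C2-C10 drops to a single bond, and C4-C3 drops to a single bond. The other product is an open chain of six carbons in the order C7, C2, C10, C4, C3, C9, with a methylene end at C7 and another at C9.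

The geometries are those optimised in the gas phase, and a solvent model enters by single-point energies on them; as its zero a barrier has the reactant at its lowest located minimum; the barriers told here are electronic energies, all at B3LYP-D3(BJ)/def2-SVP. The barrier of this step is 19.8 kcal/mol in the gas phase, 20.9 kcal/mol in a conductor-like polarizable continuum model of toluene: a change of +1.1 kcal/mol. Among the steps counted for the class, 137 in all, eight of ten shifts lie from +0.1 kcal/mol to +0.8 kcal/mol, around a median of +0.6 kcal/mol; this step is one of the counted; it lies above that span. With a further step of the class in view, add 0.6 kcal/mol to its barrier in the gas phase to estimate the one in the conductor-like model of toluene, plus or minus 0.5 kcal/mol, the farthest that the span runs from its median; what the margin covers is the shift's spread among the counted steps, not a model's error; at 0.5 kcal/mol the margin is over half of the median's 0.6 kcal/mol: the rule says which way the barrier shifts rather than how far. This step's barrier by the rule is 19.8 kcal/mol plus 0.6 kcal/mol, which is 20.4 kcal/mol, and the calculation in the conductor-like model of toluene has 20.9 kcal/mol; the gap, 0.5 kcal/mol, lies inside the margin; without the 0.6 kcal/mol of the rule the gap is 1.1 kcal/mol; the margin goes by the span's longer side, so a step past the end that lies nearer the median may still be inside it. B3LYP-D3(BJ)/def2-SVP puts this step's gas-phase barrier too low: on the same geometries ωB97M-V/def2-TZVP gives 36.6 kcal/mol.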